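`c12c(ncn[c:7]2[NH:1][C:2](=[O:6])[CH:3]2[CH2:4]C2)[nH]c(-c2ccc3ccccc3c2)n1`

The part that moves is C2-N1, and I begin there. Here is the whole molecule: `c12c(ncn[c:7]2[NH:1][C:2](=[O:6])[CH:3]2[CH2:4]C2)[nH]c(-c2ccc3ccccc3c2)n1` C2 is the carbonyl carbon, bonded to O6 and to C3 of the cyclopropyl ring. N1 carries H1 and C7. C7 sits in the pyrimidine ring of the purine, beside a ring nitrogen and a fusion carbon. A naphthalene ring hangs from the imidazole part of the purine, at the other edge of that ring system. What happens here is a turn about the bond from carbon to nitrogen in an N-aryl amide. I track the atoms on N1 before anything else, with O6 as my reference. C7 and H1 trade places: C7 is on the side of O6 at the start, H1 at the end. The origin of the energies and coordinates is a neural network potential, OrbMol v2.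

The forecaster first read the start as the usual extended amide, with H1 leaning toward the neighbouring imidazole ring nitrogen while O6 sat near a ring nitrogen lone pair, a contact that destabilised that form somewhat. At the end it saw the purine facing the cyclopropyl group, with crowding and some twisting of the ring, offset by the loss of the oxygen and nitrogen repulsion and perhaps by a cyclopropyl hydrogen touching a ring nitrogen, and it placed the end a little above the start. It traced the barrier to breaking the overlap between the N1 lone pair and the carbonyl, an overlap it judged already weakened by the pull of the purine and the donation from the cyclopropyl group. It reasoned that N1 could still conjugate with the ring once turned, which softened the saddle point, and that the gas phase offered no polar stabilisation of the planar amide, and it took the barrier to be lower than for a simple alkyl amide. It also pictured N1 pyramidalising at the transition state and C2-N1 stretching as the bond lost its partial double-bond character.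

I turn to the calculation. The measure is gas-phase electronic energy, from the starting form. I find a climb of 4.8 kcal/mol to the saddle point. The path began from a single starting conformer. For the barrier the forecast was 14.0 kcal/mol, 9.2 kcal/mol too high. The second minimum sits 6.4 kcal/mol below the first. I also note 11.2 kcal/mol for the reverse step. On end minus start the forecaster gave 2.0 kcal/mol, which is 8.4 kcal/mol too high.

I go to the bond itself. C2-N1 goes from 1.39 Å through 1.46 Å at the saddle point to 1.40 Å. For the axis at the saddle point the guess stood at 1.44 Å, 0.02 Å too short. My eye moves to the atom N1. The angle sum at N1 goes from 360° at the start to about 350° at the saddle point and to 360° at the end. I read the torsions next. The torsion angle O6-C2-N1-H1 goes from about 175° through 83° at the transition state to about 0°. The dihedral angle O6-C2-N1-C7 runs from about 0° at the start to -59° in the transition state and to about 180° at the end. At the transition state both groups on N1 lean toward O6, one on each face of the carbonyl plane. I look over at the cyclopropyl side. C2-C3 turns as well on the way. The dihedral angle O6-C2-C3-C4 moves from about -145° at the start to -154° at the saddle point and to about 30° at the end. At the saddle point C2-C3 measures 1.47 Å; it is 1.50 Å at the start and 1.48 Å at the end. I keep the source of these values in view. The potential approximates ωB97M-V with def2-TZVPD. My last note concerns the path. Only one of the two paths over the top was calculated.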